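`CO[C:3]1=[CH:2][C:8](=O)[C@H:5]1C>>CO/[C:3]([CH:2]=[C:8]=O)=[CH:5]\C`

`C[C@@H:5]1[C:8](=O)[CH:2]=[C:3]1c1cccnc1>>C/[CH:5]=[C:3](\c1cccnc1)[CH:2]=[C:8]=O`

Each of the two reactions drawn here, read from left to right, is an electrocyclic ring opening of a cyclobutenone to a vinylketene.

One group is swapped between the two structures, and it sits on C3: the methoxy member has a methoxy group there, bound through its oxygen, and the 3-pyridyl member has a pyridine ring, bound through one of its ring carbons. The rest of the drawing is shared. Each starting molecule is a four-membered ring made of C2, C3, C5 and C8. C8 is the ketone carbon, C2 and C3 share the ring double bond, and C5 carries a methyl group and a hydrogen. In both reactions C8-C5 breaks and the ring opens to a chain. No bond forms between atoms that were apart. C8-C2 rises to a double bond, C3-C5 rises to a double bond, and C2-C3 drops to a single bond. The changed group therefore stands directly on an atom whose two ring bonds both change, and that atom is bonded to C5, one end of the bond that breaks. Each product is a vinylketene: C8 has double bonds to its oxygen and to C2, the methyl group stays on C5, and the methoxy or 3-pyridyl group stays on C3.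

The numbers compared are electronic energies in the gas phase; each structure is the one optimised at B3LYP-D3(BJ)/def2-SVP, whatever the level of its energy; a barrier means, for both members, the height above the reactant at its lowest located minimum; which barrier is the lower is said only for gaps over 1.0 kcal/mol.

The methoxy member comes to a barrier of 24.2 kcal/mol at B3LYP/def2-SVP, the 3-pyridyl member to one of 25.6 kcal/mol, a gap of 1.4 kcal/mol with the methoxy member as the lower.

At B3LYP-D3(BJ)/def2-SVP, the methoxy member has a barrier of 23.8 kcal/mol and the 3-pyridyl member one of 25.0 kcal/mol; the methoxy member's is the lower by 1.2 kcal/mol.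

Between B3LYP/def2-SVP and B3LYP-D3(BJ)/def2-SVP the two barriers move by -0.4 kcal/mol (the methoxy member) and -0.6 kcal/mol (the 3-pyridyl member); the 3-pyridyl member's barrier less the methoxy member's makes a gap of +1.4 kcal/mol before the change and of +1.2 kcal/mol after, a move of 0.2 kcal/mol.

Over 350 counted pairs, made of 307 reactions of this class, by size, the median move is 0.6 kcal/mol for a barrier and 0.3 kcal/mol for a gap, and eight gaps of ten move by 0.7 kcal/mol or less; 221 of the pairs have a gap that is called at B3LYP/def2-SVP: at B3LYP-D3(BJ)/def2-SVP the order is kept in 211 of these, turned round in none and too close to call in 10; this pair is among those counted.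

As for a further pair of this class, take the gap at B3LYP/def2-SVP as the estimate of the gap at B3LYP-D3(BJ)/def2-SVP, usually to within 0.7 kcal/mol; against a gap's 0.3 kcal/mol, a barrier's own median move is 0.6 kcal/mol: twice as much or more; how true either level is lies outside these numbers.

For this pair the gap's move is 0.2 kcal/mol: within the 0.7 kcal/mol that covers eight cases of ten; the methoxy member has the lower barrier at B3LYP/def2-SVP and at B3LYP-D3(BJ)/def2-SVP alike: the order holds.

How often such an estimate holds was counted on some computed cases of the class; for further cases it may hold less often.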